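`[CH:6]#[N+:5][CH2-:1].c1ccc(CC[C:7]#[CH:3])cc1>>c1ccc(CC[C:7]2=[CH:3][CH2:1][N:5]=[CH:6]2)cc1`

`[CH:6]#[N+:5][CH2-:1].C[Si](C)(C)CC[C:7]#[CH:3]>>C[Si](C)(C)CC[C:7]1=[CH:3][CH2:1][N:5]=[CH:6]1`

One class holds both reactions shown: taken from left to right as drawn, either one is a 1,3-dipolar cycloaddition of a nitrile ylide to an alkyne.

The benzyl member and the (trimethylsilyl)methyl member start from the same nitrile ylide, with the hydrogen-bearing carbon C6 at one end, N5 in the middle and the methylene carbon C1 at the other end. Each left-hand side has a second molecule, a terminal alkyne: C3 is the end carbon, with its hydrogen, and C7 is the inner carbon, which carries the side chain. That makes two separate molecules on the left of each arrow. On the right of each arrow there is one molecule, built around a five-membered ring. Its ring atoms, in order, are C7, C3, C1, N5 and C6. The new bonds are C6-C7 and C1-C3, and no bond breaks. C7-C3 is a triple bond on the left and a double bond on the right. The ylide's carbon-nitrogen triple bond appears as a double bond in the ring. The formal charges on N5 and C1 are gone on the right. The one changed group is benzyl in the benzyl member and (trimethylsilyl)methyl in the other. On both sides of each arrow, C7 carries a methylene and that methylene carries the changed group. The group therefore stands one carbon away from C7, off the alkyne on the left and off the ring on the right.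

The four numbers rest on the structures optimised at B3LYP-D3(BJ)/def2-SVP, on which the harmonic frequencies are computed at the same level; the four reaction energies are computed at B3LYP-D3(BJ)/def2-SVP for the gas phase; right-hand side less left-hand side, taken between the separate, relaxed molecules of the two sides: that is either member's reaction energy; two reaction energies within 1.0 kcal/mol of each other are too close to call; otherwise the more negative one is named as the lower; the conditions behind a free energy are an ideal gas at 1 atm for each molecule, and 298.15 K; both reactions join two molecules into one; the entropy lost with the free motion of two molecules enters only the free energy, with a plus sign.

In electronic energy the reaction energy of the benzyl member is -92.8 kcal/mol and that of the (trimethylsilyl)methyl member -92.2 kcal/mol; the two differ by 0.6 kcal/mol: too close to call.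

In free energy, -73.6 kcal/mol is computed as the reaction energy of the benzyl member, -72.5 kcal/mol as that of the (trimethylsilyl)methyl member; the difference comes to 1.1 kcal/mol, and the lower value belongs to the benzyl member.

Run the (trimethylsilyl)methyl member's reaction forwards and the benzyl member's backwards, on paper: the energy of that exchange is the (trimethylsilyl)methyl member's reaction energy less the benzyl member's.

From electronic energy to free energy, +19.2 kcal/mol is the shift of the benzyl member's reaction energy and +19.7 kcal/mol that of the (trimethylsilyl)methyl member's: the difference goes from +0.6 kcal/mol to +1.1 kcal/mol, a change of 0.5 kcal/mol.

For this class the count runs over 175 pairs, which draw on 187 reactions: 0.4 kcal/mol is the median size of a difference's change, 19.3 kcal/mol that of a reaction energy's shift; in eight pairs out of ten the change is 0.8 kcal/mol or less; for the 99 pairs that can be ranked in electronic energy, the ranking in free energy is the same in 82, reversed in none and too close to call in 17; this pair was itself counted.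

For a pair of the class that was not counted, take the difference as it stands in electronic energy and use that value in free energy: eight pairs out of ten stay within 0.8 kcal/mol; the lower member stays the lower in 82 of 99 pairs that can be ranked; single reaction energies are shifted at least twice as much, 19.3 kcal/mol against 0.4 kcal/mol in the median; the accuracy of the harmonic treatment is not what these counts test.

This pair: a change of 0.5 kcal/mol in the difference, within the 0.8 kcal/mol that covers eight pairs in ten; in electronic energy no lower member can be named, while in free energy the benzyl member lies lower.

How often such an estimate holds was counted on some computed cases of the class; for further cases it may hold less often.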